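`O=C1CC[N+:4](=[CH2:7])[N-:8]1.C[CH:1]=[CH2:5]>>C[C@@H:1]1[CH2:7][N:4]2CCC(=O)[N:8]2[CH2:5]1`

`O=C1CC[N+:4](=[CH2:7])[N-:8]1.C=CC[CH:1]=[CH2:5]>>C=CC[C@H:1]1[CH2:7][N:4]2CCC(=O)[N:8]2[CH2:5]1`

One class holds both reactions shown: taken from left to right as drawn, either one is a 1,3-dipolar cycloaddition of an azomethine imine to an alkene.

Both reactions have the same partner on the left: a five-membered ring with two adjacent nitrogens and a carbonyl group. In that ring N8 is drawn with the negative charge and stands next to the carbonyl carbon, while N4 is drawn with the positive charge and carries a double bond to the methylene carbon C7. The second molecule on the left is a terminal alkene, with a double bond between C1 and C5, and C5 is its methylene end. On the right, each reaction has one neutral molecule with two five-membered rings that share both nitrogens. The new bonds, alike in the two reactions, are C7-C1 and N8-C5. C7-N4 drops to a single bond, and C1-C5 drops to a single bond. The one group that changes is the one on C1: a methyl group in the methyl member, an allyl group in the allyl member. On the left it sits on the alkene carbon C1, and on the right on the ring carbon C1, now bonded to C7 as well as C5. Either way it stands directly on an atom whose bonds change. The allyl group's own double bond lies one carbon away from C1.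

Both reaction energies are defined alike: the difference between the separate, relaxed molecules of the two sides, with the left-hand side subtracted; the same structures, those optimised at B3LYP-D3(BJ)/def2-SVP, are used at both levels; two reaction energies within 1.0 kcal/mol of each other are too close to call; otherwise the more negative one is named as the lower; the four reaction energies are electronic energies, computed for the gas phase.

Taken at B3LYP-D3(BJ)/def2-SVP, the reaction energy is -42.2 kcal/mol in the methyl member's case and -43.6 kcal/mol in the allyl member's; the allyl member's reaction energy is the lower of the two, by 1.4 kcal/mol.

At ωB97M-V/def2-TZVP the reaction energy of the methyl member is -44.5 kcal/mol and that of the allyl member -45.6 kcal/mol; the allyl member's reaction energy is the lower of the two, by 1.1 kcal/mol.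

Run the allyl member's reaction forwards and the methyl member's backwards, on paper: the energy of that exchange is the allyl member's reaction energy less the methyl member's.

The shifts from B3LYP-D3(BJ)/def2-SVP to ωB97M-V/def2-TZVP are -2.3 kcal/mol (the methyl member) and -2.0 kcal/mol (the allyl member); the difference between the two changes by 0.3 kcal/mol, from -1.4 kcal/mol to -1.1 kcal/mol.

From 303 reactions of this class 288 pairs were formed and counted: 0.5 kcal/mol is the median size of a difference's change, 2.0 kcal/mol that of a reaction energy's shift; in eight pairs out of ten the change is 1.0 kcal/mol or less; ranking is possible at B3LYP-D3(BJ)/def2-SVP for 200 pairs: at ωB97M-V/def2-TZVP the ranking comes out the same in 180, opposite in none, too close to call in 20; this pair is one of the pairs counted for the class.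

If a further pair from the class is to be judged, estimate the difference at ωB97M-V/def2-TZVP by the one at B3LYP-D3(BJ)/def2-SVP; eight times out of ten the two lie within 1.0 kcal/mol; the lower member stays the lower in 180 of 200 pairs that can be ranked; for a single reaction energy the median shift is 2.0 kcal/mol: at least twice a difference's 0.5 kcal/mol; the 1.0 kcal/mol reflects how the differences scatter, not how accurate either level is.

Carried over unchanged, this pair's difference would be off by 0.3 kcal/mol, within the 1.0 kcal/mol allowed; the ranking is the same both times: the allyl member lies lower at B3LYP-D3(BJ)/def2-SVP and at ωB97M-V/def2-TZVP.

How often such an estimate holds was counted on some computed cases of the class; for further cases it may hold less often.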